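Let us put the step on the board: `C[N+:8]([C-:3](c1ccccc1Cl)[CH:2]=[CH2:7])=[CH2:1]>>C[N:8]1[C:3](c2ccccc2Cl)=[CH:2][CH2:7][CH2:1]1`. On the left, N8 carries the formal positive charge, a methyl group and a double bond to the methylene end C1. Beside it stands C3 with the formal negative charge, bearing a phenyl ring with an ortho chlorine and a vinyl group made of C2 and C7. The product is drawn with a five-membered ring. Reading across, C1-C7 forms, C3-C2 rises to a double bond, N8-C1 drops to a single bond and C2-C7 drops to a single bond. As drawn, from left to right, this step is a 1,5-electrocyclisation of a C-vinyl azomethine ylide.

How high is the barrier to this ring closure? And how many different numbers can answer to that name? Energies are given in electronic energy at ωB97M-V/def2-TZVP//B3LYP-D3(BJ)/def2-SVP in the gas phase, unless something else is named, and a barrier is counted from the reactant at its lowest located minimum. For the bare electronic energy, the calculation gives an 11.3 kcal/mol barrier in electronic energy above the reactant at its lowest located minimum at ωB97M-V/def2-TZVP//B3LYP-D3(BJ)/def2-SVP in the gas phase.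

Now we walk through the kinds of energy. With zero-point energy included, we have an 11.1 kcal/mol barrier in electronic energy with zero-point energy above the reactant at its lowest located minimum at ωB97M-V/def2-TZVP//B3LYP-D3(BJ)/def2-SVP in the gas phase. Enthalpy comes next, and here we find a 10.7 kcal/mol barrier in enthalpy above the reactant at its lowest located minimum at ωB97M-V/def2-TZVP//B3LYP-D3(BJ)/def2-SVP in the gas phase. The enthalpy of activation is the difference in enthalpy between the transition state and the reactant. Free energy brings us to a 10.9 kcal/mol barrier in free energy (harmonic, 1 atm) above the reactant at its lowest located minimum at ωB97M-V/def2-TZVP//B3LYP-D3(BJ)/def2-SVP in the gas phase. Changing the treatment of the low modes, we arrive at an 11.2 kcal/mol barrier in free energy (low modes after Grimme, 1 atm) above the reactant at its lowest located minimum at ωB97M-V/def2-TZVP//B3LYP-D3(BJ)/def2-SVP in the gas phase. Then comes the standard state, and the harmonic treatment has a 10.9 kcal/mol barrier in free energy (harmonic, 1 M) above the reactant at its lowest located minimum at ωB97M-V/def2-TZVP//B3LYP-D3(BJ)/def2-SVP in the gas phase. With the low modes treated as before, we write an 11.2 kcal/mol barrier in free energy (low modes after Grimme, 1 M) above the reactant at its lowest located minimum at ωB97M-V/def2-TZVP//B3LYP-D3(BJ)/def2-SVP in the gas phase.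

Next we keep the geometries and turn to other levels. The barrier in electronic energy above the reactant at its lowest located minimum in the gas phase, always with the saddle point and the minima on both sides as optimised at B3LYP-D3(BJ)/def2-SVP, comes to 13.0 kcal/mol at B3LYP-D3(BJ)/def2-SVP, 12.5 kcal/mol at M06-2X/6-31G(d), 13.4 kcal/mol at M06-2X/def2-TZVP, 12.0 kcal/mol at PBE0-D3(BJ)/def2-TZVP and 11.3 kcal/mol at ωB97M-V/def2-TZVP. Set against the level of the geometry, in electronic energy in the gas phase, the change from B3LYP-D3(BJ)/def2-SVP to M06-2X/6-31G(d)//B3LYP-D3(BJ)/def2-SVP moves the barrier, counted from the reactant at its lowest located minimum, by 0.5 kcal/mol, which counts as about the same. Taking the next level, in electronic energy in the gas phase, the change from B3LYP-D3(BJ)/def2-SVP to M06-2X/def2-TZVP//B3LYP-D3(BJ)/def2-SVP moves the barrier, counted from the reactant at its lowest located minimum, by 0.4 kcal/mol, which counts as about the same. Last among these, in electronic energy in the gas phase, the change from B3LYP-D3(BJ)/def2-SVP to PBE0-D3(BJ)/def2-TZVP//B3LYP-D3(BJ)/def2-SVP moves the barrier, counted from the reactant at its lowest located minimum, by 1.0 kcal/mol, which counts as about the same.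

What happens when we surround the molecule with a continuum? Going from the gas phase to a conductor-like polarizable continuum model of acetonitrile at B3LYP-D3(BJ)/def2-SVP, in electronic energy, moves the barrier, counted from the reactant at its lowest located minimum, by 0.2 kcal/mol, which counts as about the same. Staying with that solvent, going from the gas phase to the SMD (solvation model based on density) continuum model of acetonitrile at B3LYP-D3(BJ)/def2-SVP, in electronic energy, moves the barrier, counted from the reactant at its lowest located minimum, by 0.7 kcal/mol, which counts as about the same. Turning to the other solvent, going from the gas phase to a conductor-like polarizable continuum model of toluene at B3LYP-D3(BJ)/def2-SVP, in electronic energy, moves the barrier, counted from the reactant at its lowest located minimum, by 0.1 kcal/mol, which counts as about the same. For that solvent's second model, going from the gas phase to the SMD (solvation model based on density) continuum model of toluene at B3LYP-D3(BJ)/def2-SVP, in electronic energy, moves the barrier, counted from the reactant at its lowest located minimum, by 0.5 kcal/mol, which counts as about the same.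

Where does the step lead? The ring closure has a -47.2 kcal/mol reaction energy in electronic energy between the minima at the two ends of the path at ωB97M-V/def2-TZVP//B3LYP-D3(BJ)/def2-SVP in the gas phase. The geometry's own level has a -40.2 kcal/mol reaction energy in electronic energy between the minima at the two ends of the path at B3LYP-D3(BJ)/def2-SVP in the gas phase.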